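`Cl[C:3]([CH:9]=[C:5]=[O:1])=[O:8].Cl[C:10]#[CH:4]>>Cl[c:3]1[cH:9][c:5](=[O:1])[cH:4][c:10](Cl)[o:8]1`

`Cl[C:3]([CH:9]=[C:5]=[O:1])=[O:8].FC(F)(F)[C:10]#[CH:4]>>FC(F)(F)[c:10]1[o:8][c:3](Cl)[cH:9][c:5](=[O:1])[cH:4]1`

Each of the two reactions drawn here, read from left to right, is a [4+2] cycloaddition of an alpha-oxoketene with an alkyne to a 4H-pyran-4-one.

The single change between the two structures is the group on C10 of the alkyne: a chlorine atom in the chloro member, a trifluoromethyl group in the trifluoromethyl member. The other alkyne carbon, C4, bears one hydrogen in both. The alkyne's partner is the same alpha-oxoketene in both reactions. Its ketene carbon C5 is double-bonded to O1 and to C9; C9 bears one hydrogen and is joined to C3, an acid chloride carbon that carries chlorine and the carbonyl oxygen O8. In both reactions two bonds form, O8-C10 and C5-C4, and no bond breaks. The group that differs sits on C10, an atom that gains a bond. As drawn, C3-C9 rises to a double bond, O8-C3 and C9-C5 each drop to a single bond, and the triple bond C10-C4 drops to a double bond. Each product is a six-membered ring with one ring oxygen. The ring runs O8, C3, C9, C5, C4, C10, with O1 on C5 as the ketone oxygen. The chloro member's product carries chlorine on C3 and on C10; the trifluoromethyl member's product carries chlorine on C3 and the trifluoromethyl group on C10.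

The geometries come from the gas phase for both media; electronic energy and the level B3LYP-D3(BJ)/def2-SVP apply to every barrier here; the two barriers have the same kind of zero: the separated molecules; which barrier is the lower is said only for gaps over 1.0 kcal/mol. For the chloro member the barrier in the gas phase is 16.2 kcal/mol, for the trifluoromethyl member it is 18.9 kcal/mol; the gap is 2.7 kcal/mol, and the lower barrier is the chloro member's. In a conductor-like polarizable continuum model of toluene one finds a barrier of 16.1 kcal/mol for the chloro member and of 20.2 kcal/mol for the trifluoromethyl member; between the two lies a gap of 4.1 kcal/mol, the chloro member being the lower. The barriers move by -0.1 kcal/mol for the chloro member and by +1.3 kcal/mol for the trifluoromethyl member between the gas phase and the conductor-like model of toluene; the gap, the trifluoromethyl member's barrier less the chloro member's, goes from +2.7 kcal/mol to +4.1 kcal/mol: a move of 1.4 kcal/mol. Taking the counted pairs of the class together, 301 pairs of 218 reactions, a single barrier moves by a median of 1.4 kcal/mol, the gap of a pair by a median of 0.2 kcal/mol, signs left aside; eight of ten gaps stay within 0.4 kcal/mol; 196 of the pairs have a gap that is called in the gas phase: in the conductor-like model of toluene the order is kept in 181 of these, turned round in none and too close to call in 15; the count takes in this pair too. As for a further pair of this class, the gap in the conductor-like model of toluene is estimated as the gap in the gas phase, plus or minus 0.4 kcal/mol in eight cases of ten; against a gap's 0.2 kcal/mol, a barrier's own median move is 1.4 kcal/mol: twice as much or more; how true the continuum model is lies outside these numbers. With 1.4 kcal/mol, the move of this pair's gap lies beyond the allowance of 0.4 kcal/mol; the chloro member has the lower barrier in the gas phase and in the conductor-like model of toluene alike: the order holds.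

How often such an estimate holds was counted on some computed cases of the class; for further cases it may hold less often.

On the same geometries the more reliable ωB97M-V/def2-TZVP gives gas-phase barriers of 24.0 kcal/mol for the chloro member and 26.4 kcal/mol for the trifluoromethyl member.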